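`COC(=O)[N-:4][N+:9](C)=[CH2:6].C[CH:5]=[CH2:1]`

The bonds to make are C6-C1 and N4-C5, and no bond is broken outright in the step as drawn: `COC(=O)[N-:4][N+:9](C)=[CH2:6].C[CH:5]=[CH2:1]>>COC(=O)[N:4]1[N:9](C)[CH2:6][CH2:1][C@H:5]1C`. As drawn, from left to right, this step is a 1,3-dipolar cycloaddition of an azomethine imine to an alkene.

The dipole is `[CH2:6]=[N+:9](C)[N-:4]C(=O)OC`, a chain of three atoms: N4, N9 and C6. N4 carries the formal negative charge and bears a methoxycarbonyl group. N9 carries the formal positive charge and bears a methyl group. C6 is a methylene end, double-bonded to N9. The other molecule is propene, `[CH2:1]=[CH:5]C`. Its double bond runs between C1, the methylene end, and C5, the carbon that bears a methyl group.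

The new bond C6-C1 joins the methylene end of the dipole to the methylene end of propene, and it is a carbon-carbon bond. The new bond N4-C5 joins the negatively charged nitrogen to the methyl-bearing alkene carbon, and it is a carbon-nitrogen bond. C6-N9 drops to a single bond. C1-C5 drops to a single bond. The product side holds one molecule, `COC(=O)[N:4]1[C@H:5](C)[CH2:1][CH2:6][N:9]1C`, with a saturated ring of five atoms: N4, N9, C6, C1 and C5. Both formal charges are gone from the drawing. C6 and C1 are now ring methylene groups, and C5 is a stereocentre, drawn as one hand.

In this class two molecules become one; the two reaction energies told here are taken between the separate, relaxed molecules of the two sides, as the product side's energy less the reactant side's; geometries, harmonic frequencies and energies are all computed at B3LYP-D3(BJ)/def2-SVP in the gas phase. A correction of +5.0 kcal/mol leads from this step's reaction energy of -50.9 kcal/mol in electronic energy to -45.9 kcal/mol with zero-point energy. Every vibration keeps some energy even at absolute zero, its zero-point energy; two molecules end as one, so free motion has turned into further vibrations, and the product side holds more zero-point energy. Taking every class together, over 22,029 computed steps in which two molecules become one, none larger than 28 non-hydrogen atoms, the correction has a median of +4.5 kcal/mol, and four in five lie between +3.4 kcal/mol and +5.6 kcal/mol; so a step of no known class is estimated by its electronic reaction energy plus 4.5 kcal/mol, with 1.1 kcal/mol as the margin. That count is mostly of cycloadditions, though, and a whole class of any kind can lie outside its margin. Among 238 counted steps of this class the median correction is +4.7 kcal/mol; +4.3 kcal/mol to +5.1 kcal/mol holds four in five; this step lies inside that range. Knowing the class sharpens the estimate: add 4.7 kcal/mol to the electronic reaction energy of a further step to reach the one with zero-point energy, margin 0.4 kcal/mol, as far as that range reaches from the median; both margins are on the correction between the two kinds of energy, neither on the level's own error. For this step the count of molecules alone leads to -46.4 kcal/mol, the calculation to -45.9 kcal/mol: a gap of 0.5 kcal/mol, inside the count's margin of 1.1 kcal/mol. The class's rule on this step: -50.9 kcal/mol plus 4.7 kcal/mol gives -46.2 kcal/mol, 0.3 kcal/mol from the computed -45.9 kcal/mol, inside the class's margin of 0.4 kcal/mol; the nearer estimate is the class's.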